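`C[O:9][CH:8](C)[NH:2][NH:5]C`

What does one extra methyl group on C8 do to the loss of methanol from a hydrazine that carries a methoxy group on the neighbouring carbon?

The hydrogen member is `C[O:9][CH:8](C)[NH:2][NH:5]C` and the methyl member is `C[O:9][C:8](C)(C)[NH:2][NH:5]C`. The only change between them is the group on C8, a hydrogen in one and a methyl in the other. C8 is itself a reacting atom: the C8-O9 bond breaks there. In the same step N5-H5 breaks and O9-H5 forms, and methanol, `CO`, leaves. What remains is drawn with a negative formal charge on C8 and a positive one on N2: `C[CH-]/[NH+]=N/C` or `C/N=[NH+]/[C-](C)C`.

Three things have to be known. How high is each barrier? How far has each bond come at each transition state? Where does each step end?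

An energy needs its convention, and here the level is ωB97M-V/def2-TZVP//B3LYP-D3(BJ)/def2-SVP in the gas phase and the energies are given in electronic energy, unless something else is named; a barrier is counted from the minimum at the reactant end of the path. With that fixed, the calculation finds that from the hydrogen member to the methyl member the barrier in electronic energy above the minimum at the reactant end of the path at ωB97M-V/def2-TZVP//B3LYP-D3(BJ)/def2-SVP in the gas phase goes down by 5.1 kcal/mol, from 48.5 kcal/mol to 43.4 kcal/mol.

Now the transition states. How far a bond has come is judged by bond orders, and bond orders are Wiberg bond orders in the IAO basis, at B3LYP-D3(BJ)/def2-SVP. The changed group stands on C8. The bond to ask about at the start is C8-O9, set against the two bonds to H5. In the computed structure at the transition state of the hydrogen member, C8-O9 is further along than O9-H5, and at the transition state of the hydrogen member, C8-O9 is further along than N5-H5. How do the two bonds to H5 stand against each other? O9-H5 and N5-H5 are about equally far along at the transition state of the hydrogen member.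

The same questions go to the other saddle point. There at the transition state of the methyl member, O9-H5 is less advanced than C8-O9, and at the transition state of the methyl member, N5-H5 is less advanced than C8-O9. For the transfer of H5, at the transition state of the methyl member, O9-H5 and N5-H5 are about equally far along.

Where along the path does each saddle point lie? By the calculation, the transition state is central in both members. Side by side, the two members are about the same in the O9-H5 distance, the C8-O9 distance, the N5-H5 distance, the share of its change in bond order that O9-H5 has made, the share of its change in bond order that C8-O9 has made and the share of its change in bond order that N5-H5 has made, all at the transition state.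

Where does the step end in each case? For the two end points, the reaction energy in electronic energy between the minima at the two ends of the path at ωB97M-V/def2-TZVP//B3LYP-D3(BJ)/def2-SVP in the gas phase for the hydrogen member, 23.4 kcal/mol, and that for the methyl member, 23.9 kcal/mol, are about the same.

One question remains for a sceptic. The optimisation yields a barrier for the hydrogen member of 43.0 kcal/mol in electronic energy above the minimum at the reactant end of the path at B3LYP-D3(BJ)/def2-SVP in the gas phase. Its counterpart is a barrier for the methyl member of 37.2 kcal/mol in electronic energy above the minimum at the reactant end of the path at B3LYP-D3(BJ)/def2-SVP in the gas phase.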